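`C[C@@:7]1([CH:2]=O)[CH:5]=[CH:4][CH:8]=[C:3]1c1ncco1`

Start with what sits on the five-membered carbon ring. C7 carries a methyl group and a formyl group, whose carbon is C2, and its ring neighbour C3 carries an oxazole ring. The reaction as drawn is `C[C@@:7]1([CH:2]=O)[CH:5]=[CH:4][CH:8]=[C:3]1c1ncco1>>C[C:7]1=[CH:5][CH:4]=[CH:8][C@:3]1(c1ncco1)[CH:2]=O`. As drawn, from left to right, this step is a [1,5]-sigmatropic shift of an acyl group around a cyclopentadiene ring. C2-C7 breaks and C2-C3 forms. In the ring, C7-C5 rises to a double bond, C8-C4 rises to a double bond, C3-C8 drops to a single bond and C4-C5 drops to a single bond. So the methyl group ends up on a ring double bond, and the oxazole ring ends up on a saturated carbon that also holds the formyl group.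

From these structures the forecaster reasoned that the oxazole ring would lose its conjugation with the ring double bonds once C3 became saturated. It judged that this loss would cost more than the methyl group would gain on an alkene carbon, so the product should lie above the reactant. A step that climbs in this way should push the transition state toward the product side, so the forecaster expected a late transition state. The forecaster expected C2-C7 and C2-C3 to change together through a single saddle, and it concluded that the path would run in one stage with no intermediate. The forecaster reasoned that the lost conjugation would add to the barrier that a formyl group needs to cross on a ring with a methyl group.

Now follow the reaction from the reactant end. For the energies from here on, unless the sentence names something else, read every energy as electronic energy at B3LYP-D3(BJ)/def2-SVP in the gas phase and every barrier as measured from the minimum at the reactant end of the path. The charges are IAO charges and the bond orders are of Wiberg's kind, in the IAO basis. The atoms to watch are C2, C3 and C7: 1% of the way along the stretch of the path in which the bonds change, the electronic energy at B3LYP-D3(BJ)/def2-SVP in the gas phase lies 3.2 kcal/mol above the minimum at the reactant end of the path; C2-C3 measures 2.29 Å (bond order 0.07), C2-C7 measures 1.57 Å (0.86).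

Where does the transition state lie? The transition state is reached at 55% of the stretch of the path in which the bonds change. The blind forecast that the transition state would be late does not hold: at the transition state the two forming and breaking bonds stand, on average, at 54% of their change in bond order; under 40% counts as early and over 60% as late, so it is central; the per cent of the stretch measures something else, the place on the way.

How high is the climb to it? The calculation gives a 16.9 kcal/mol barrier above the minimum at the reactant end of the path, in electronic energy at ωB97M-V/def2-TZVP//B3LYP-D3(BJ)/def2-SVP in the gas phase. The path's own profile has a 17.3 kcal/mol barrier above the minimum at the reactant end of the path, in electronic energy at B3LYP-D3(BJ)/def2-SVP in the gas phase. The blind forecast of 18.0 kcal/mol for the barrier in electronic energy above the minimum at the reactant end of the path at B3LYP-D3(BJ)/def2-SVP in the gas phase proved 0.7 kcal/mol too high, which counts as a hit.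

Do C2-C7 and C2-C3 change in one go, or one after the other? The blind forecast that the two bonds would change together along the path has the numbers leaning against it: they put C2-C7 ahead, though not by enough on every measure for a firm call. Bond by bond, C2-C7 reaches half of its change at 50% of the stretch of the path in which the bonds change, and C2-C3 reaches half of its change at 56% of that stretch. As for the shape of the path, the blind forecast that the path would run in one stage holds: along the path the bonds change in one stage.

Back to C2-C3 and C2-C7: 99% of the way along the stretch of the path in which the bonds change, the electronic energy at B3LYP-D3(BJ)/def2-SVP in the gas phase lies 8.3 kcal/mol above the minimum at the reactant end of the path; C2-C3 measures 1.59 Å (bond order 0.83), C2-C7 measures 2.27 Å (0.08). The path goes on beyond the point at 99% of that stretch: the energy there is still 2.0 kcal/mol above the minimum at the product end of the path. The calculation finds a reaction energy that comes to 6.3 kcal/mol between the minima at the two ends of the path, in electronic energy at B3LYP-D3(BJ)/def2-SVP in the gas phase.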